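Notes for later, starting at the reactant end of the path, with both molecules as drawn: `Clc1cccc([N:2]=[N+:9]=[N-:7])c1.O=C1NC(=O)[CH:5]=[CH:4]1>>O=C1NC(=O)[C@H:5]2[N:7]=[N:9][N:2](c3cccc(Cl)c3)[C@@H:4]12`. The step drawn here, read from left to right, is a 1,3-dipolar cycloaddition of an azide to an alkene.

Read the left side carefully. The azide chain runs N2, N9, N7, with the chlorophenyl ring on N2, the formal plus charge on N9 and the formal minus charge on N7. N7 is the free end of the chain, bonded to N9 alone. The chlorine stands meta to N2 on the aromatic ring. The other molecule is a five-membered ring with two carbonyl groups flanking its nitrogen. The remaining two ring atoms are C4 and C5, joined by the double bond, each carrying one hydrogen and each bonded to a carbonyl carbon.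

Now the right side. Two bonds form, N2-C4 and N7-C5, so the two ends of the azide chain go to the two alkene carbons. A new ring closes through N2, N9, N7, C5 and C4, and it shares the C4-C5 edge with the old ring. C4-C5 drops to a single bond, and N2-N9 drops to a single bond as well. In the drawn product N9 stands between N2 and N7, and N2 is bonded to N9, to C4 and to the chlorophenyl ring. C4 and C5 each keep their hydrogen and their carbonyl neighbour.

Conventions for everything below. Unless something else is named, barriers are counted from the complex of the two partners and given in electronic energy, in the gas phase, at B3LYP-D3(BJ)/def2-SVP. By bond order is meant the Wiberg bond order in the IAO basis.

The distances to watch are N2 to C4 and N7 to C5. In the calculation, the point at 27% of the stretch of the path in which the bonds change has an electronic energy at B3LYP-D3(BJ)/def2-SVP in the gas phase of 12.5 kcal/mol above the complex of the two partners, with 2.27 Å for N2-C4 (bond order 0.16), 2.40 Å for N7-C5 (0.14).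

Where does the transition state lie along that stretch? The transition state comes at 48% of the stretch of the path in which the bonds change.

How high is the climb to it? The calculation finds a barrier that comes to 16.1 kcal/mol above the complex of the two partners, in electronic energy at B3LYP-D3(BJ)/def2-SVP in the gas phase. Beside it stands a barrier that comes to 21.0 kcal/mol above the complex of the two partners, in electronic energy at ωB97M-V/def2-TZVP//B3LYP-D3(BJ)/def2-SVP in the gas phase.

How far have the two forming bonds come there? Early or late is judged here by the bond orders: on average the two forming bonds have come 37% of their way at the transition state (early under 40%, late over 60%), which makes it early; the place on the way, in per cent of the stretch, is a second measure.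

Which of N2-C4 and N7-C5 has come further at that point? N2-C4 and N7-C5 are about equally far along at the transition state.

And do these two bonds change together or one after the other? Along the path N2-C4 and N7-C5 change together. Along the path the bonds change in one stage.

Back to N2 and C4, and to N7 and C5: the point at 75% of the stretch of the path in which the bonds change has an electronic energy at B3LYP-D3(BJ)/def2-SVP in the gas phase of 5.5 kcal/mol above the complex of the two partners, with 1.77 Å for N2-C4 (bond order 0.71), 1.84 Å for N7-C5 (0.71). The path goes on beyond the point at 75% of that stretch: the energy there is still 25.6 kcal/mol above the minimum at the product end of the path. The step has a reaction energy that comes to -20.1 kcal/mol between the minima at the two ends of the path, in electronic energy at B3LYP-D3(BJ)/def2-SVP in the gas phase.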